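Given `C[Se@@:4]([CH2:9][C:1]([N+](=O)[O-])=[CH2:6])=[O:7]>>C[Se:4][O:7][CH2:6][C:1]([N+](=O)[O-])=[CH2:9]`, the forecaster thought of O7 swinging over to C6 in one motion. As drawn, from left to right, this step is a [2,3]-sigmatropic rearrangement of an allylic sulfoxide or selenoxide (the Mislow-Evans type). What does the drawing itself settle? On the left, selenium carries a methyl group, O7 and the methylene carbon C9, and C9 is joined to C1, which bears the nitro group and the double bond to C6. On the right, O7 bridges selenium and C6, and the double bond lies between C1 and C9. As drawn, C6-O7 forms, C9-Se4 breaks, Se4-O7 drops to a single bond, C6-C1 drops to a single bond and C1-C9 rises to a double bond. The atoms involved are Se4, O7, C6, C1 and C9.

That much can be read off, and the rest cannot. Three questions stay open. How high is the barrier, how long are the two changing bonds at the saddle point, and where on the path does that saddle point lie?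

What could somebody go on with structures alone? The forecaster reasoned that the selenium-carbon bond would be long and weak. It reasoned that the oxygen on selenium would be strongly polarized and nucleophilic. The forecaster judged that the cyclic arrangement of the reacting atoms would be easy to reach. The nitro group on C1 should make C6 a readier target for the incoming oxygen. The forecaster argued that the same group would stabilize any negative charge on the allylic fragment as C9-Se4 loosened. Both effects should help the step along, and the forecaster fixed its figure for the barrier from these arguments.

What about the geometry? The forecaster expected the forming bond to be still long at the saddle point, with bonding only partial. It expected the breaking bond to be clearly stretched, as a weak bond giving way easily would be. The forecaster judged that both bonds would be about equally partial. It assumed that the product would be somewhat favoured. The forecaster concluded that the saddle point would sit centrally between reactant and product.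

Each of these claims now needs its number. What kind of path connects the two ends? The calculation locates a transition state with a single imaginary frequency of 266i cm-1, and the path runs in one stage. Which of the two bonds carries that motion? C6-O7 makes up 85% of the stretching of the two forming and breaking bonds in the imaginary mode, and C9-Se4 makes up 15% of the stretching of the two forming and breaking bonds in the imaginary mode.

Before any height can be weighed, its terms have to be stated. The level is ωB97M-V/def2-TZVP//B3LYP-D3(BJ)/def2-SVP in the gas phase and the energies are given in electronic energy, unless something else is named; a barrier is counted from the minimum at the reactant end of the path. How high, then, is the climb? The calculation gives a barrier in electronic energy above the minimum at the reactant end of the path at ωB97M-V/def2-TZVP//B3LYP-D3(BJ)/def2-SVP in the gas phase that comes to 11.8 kcal/mol. The blind forecast of 13.0 kcal/mol for the barrier in electronic energy above the minimum at the reactant end of the path at ωB97M-V/def2-TZVP//B3LYP-D3(BJ)/def2-SVP in the gas phase came out 1.2 kcal/mol too high, which counts as a hit. And what waits at the far end? The two ends of the path are separated by a reaction energy of -13.1 kcal/mol in electronic energy between the minima at the two ends of the path at ωB97M-V/def2-TZVP//B3LYP-D3(BJ)/def2-SVP in the gas phase.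

Next come the lengths, and a length needs a yardstick. The product end of the path supplies one with a C6-O7 distance of 1.42 Å at the product end of the path. The optimised saddle point has a C6-O7 distance of 2.00 Å at the transition state. The forecast of 2.02 Å for C6-O7 came out 0.02 Å too long, which counts as a hit. What of the breaking bond? Its starting value is a C9-Se4 distance of 2.04 Å at the reactant end of the path. The optimised saddle point has a C9-Se4 distance of 2.31 Å at the transition state. The forecast of 2.35 Å for C9-Se4 came out 0.04 Å too long, which counts as a hit.

Lengths of different bonds cannot be set on one scale, so the last question needs another measure. By bond order is meant the Wiberg bond order in the IAO basis, by charge the IAO charge, at B3LYP-D3(BJ)/def2-SVP. The two bonds in question appear as C6-O7 with a bond order of 0.40 at the transition state and C9-Se4 with a bond order of 0.56. By this measure the two bonds differ more than the forecaster expected when it judged them about equally partial. The three bonds around them appear as C1-C9 with a bond order of 1.29, C6-C1 with a bond order of 1.44 and Se4-O7 with a bond order of 1.14. What has happened on selenium and oxygen? The reactant end of the path has Se4 with a charge of 1.10 e at the reactant end of the path and O7 with a charge of -0.86 e. The transition state has Se4 with a charge of 0.85 e at the transition state and O7 with a charge of -0.70 e. How far has each bond travelled? C6-O7 stands at 39% of its change in bond order, and C9-Se4 stands at 28% of its change in bond order. On average the two forming and breaking bonds stand at 34% of their change in bond order. The blind forecast that the transition state would be central does not hold: the saddle point is early.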